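What has to be on the table before anything else? The reaction as drawn: `CC[CH:6]=[O:11].O[C:7](O)([OH:1])[CH2:8][CH3:10]>>O[C:7](O)=[O:1].[CH2:10]=[CH2:8].CC[CH2:6][OH:11]`. The forecaster thought of one cyclic transfer in which a single molecule falls apart while handing two hydrogens to the other. Partner A is `[CH3:10][CH2:8][C:7](O)(O)[OH:1]`, which bears H1, O1, H10, C7, C8 and C10, and partner B is `CC[CH:6]=[O:11]`, which bears C6 and O11.

What can be read off the drawing with certainty? C7 carries O1 and two further hydroxyl groups, and it is joined to the chain of C8 and C10. H10 sits on the end carbon C10, and H1 sits on O1. C6 is the carbonyl carbon, doubly bonded to O11. Two bonds form, H10-C6 and H1-O11; three break, C10-H10, C7-C8 and O1-H1. C8-C10 rises to a double bond, C7-O1 rises to a double bond, and C6-O11 drops to a single bond. The reacting atoms make up a ring of eight atoms at the transition state. On the far side of the arrow, C7 ends up in `O=C(O)O`, C8 and C10 in `C=C`, and C6 in `CCCO`.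

What should such a step cost? The forecaster reasoned that a single step reorganising five bonds across so wide an array should be costly. It reasoned that a hydride leaving a methyl carbon with no stabilising group should add to that cost. The forecaster thought that aligning both hydrogen transfers with the breaking carbon-carbon bond would demand its share as well. And what should the saddle point look like? The forecaster reasoned that all the bonds must move together, so it expected a central transition state. Where should H1 sit? It expected the proton close to midway between O1 and O11, with the forming and the breaking distance alike.

Each of these claims needs its own number, beginning with the height of the climb. What follows is electronic energy at ωB97M-V/def2-TZVP on geometries from B3LYP-D3(BJ)/def2-SVP in the gas phase wherever nothing else is named, with each barrier counted from the separated molecules. On the geometries optimised at B3LYP-D3(BJ)/def2-SVP, the saddle point's and those of the minima on both sides, the barrier in electronic energy above the separated molecules in the gas phase comes to 59.7 kcal/mol at B3LYP-D3(BJ)/def2-SVP, 70.5 kcal/mol at M06-2X/def2-TZVP and 72.4 kcal/mol at ωB97M-V/def2-TZVP. The blind forecast of 36.0 kcal/mol for the barrier in electronic energy above the separated molecules at ωB97M-V/def2-TZVP//B3LYP-D3(BJ)/def2-SVP in the gas phase came out 36.4 kcal/mol too low.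

The next thing to know is what each partner pays to reach the saddle point, and what it receives in return. The electronic distortion energy of partner B at B3LYP-D3(BJ)/def2-SVP in the gas phase, 27.3 kcal/mol, is smaller than that of partner A, 124.0 kcal/mol. Against this bill stands an electronic interaction energy of -91.7 kcal/mol between the two distorted partners at the transition state at B3LYP-D3(BJ)/def2-SVP in the gas phase.

Now to the position of H1, the one atom that travels between two oxygens. For the bond to O11 the calculation has H1-O11 measuring 0.97 Å at the product end of the path and H1-O11 measuring 1.02 Å at the transition state. The forecast of 1.18 Å for H1-O11 came out 0.16 Å too long. The bond that H1 leaves comes with O1-H1 measuring 0.98 Å at the reactant end of the path and O1-H1 measuring 1.56 Å at the transition state. The forecast of 1.22 Å for O1-H1 came out 0.34 Å too short.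

What of the other hydrogen, and of the chain? The bond that H10 leaves appears as C10-H10 measuring 1.10 Å at the reactant end of the path, then as C10-H10 measuring 1.37 Å at the transition state. On the receiving carbon the optimised structures have H10-C6 measuring 1.29 Å, then H10-C6 measuring 1.11 Å at the product end of the path. The chain bond on C7 comes with C7-C8 measuring 1.53 Å at the reactant end of the path, then C7-C8 measuring 1.86 Å at the transition state.

Distances from different kinds of bond still need a common measure. For that measure, bond orders are Wiberg bond orders in the IAO basis and charges are IAO charges, at B3LYP-D3(BJ)/def2-SVP. How much charge crosses between the partners? Partner A has given up 0.16 e of charge at the transition state, and partner B has taken up 0.16 e of charge at the transition state. Which pair of frontier orbitals lies closer? The gap from the HOMO of partner A to the LUMO of partner B at B3LYP-D3(BJ)/def2-SVP, 7.0 eV, is smaller than the gap from the HOMO of partner B to the LUMO of partner A at B3LYP-D3(BJ)/def2-SVP, 8.1 eV.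

How far has each bond come? Around H1, O1-H1 stands at 83% of its change in bond order at the transition state, and H1-O11 stands at 81% of its change in bond order. Along the path O1-H1 and H1-O11 change together. Around H10, C10-H10 stands at 57% of its change in bond order at the transition state, and H10-C6 stands at 55% of its change in bond order. In the chain, C7-C8 stands at 43% of its change in bond order. Over the whole ring, on average the several forming and breaking bonds stand at 64% of their change in bond order. The blind forecast that the transition state would be central does not hold: the saddle point is late.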